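`C[C:5]#[N+:9][CH2-:2].C[C:4](C)=[CH:8]C(F)F`

What happens to the barrier of this step when the level of theory is changed?

Let us start with the two molecules, before any energy. In the first, C5 carries a methyl group and is triple-bonded to N9, which bears the positive charge. N9 is joined to C2, a methylene end with the negative charge. In the second, C4 carries two methyl groups and is double-bonded to C8, which carries one hydrogen and a difluoromethyl group. Here is the step as drawn: `C[C:5]#[N+:9][CH2-:2].C[C:4](C)=[CH:8]C(F)F>>C[C:5]1=[N:9][CH2:2][C@H:8](C(F)F)[C:4]1(C)C`.

Now read the product side. Two bonds form, C5-C4 and C2-C8, while C4-C8 drops to a single bond and C5-N9 drops from a triple to a double bond. The new bond C5-C4 joins a carbon bearing one methyl group to a carbon bearing two, and the new bond C2-C8 joins the methylene end to the carbon bearing the difluoromethyl group. The product holds a five-membered ring of C5, N9, C2, C8 and C4.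

The step drawn here, read from left to right, is a 1,3-dipolar cycloaddition of a nitrile ylide to an alkene.

The saddle point of this step and the minima on both sides were optimised at B3LYP-D3(BJ)/def2-SVP. Each other level is a single point on those geometries. How high is the barrier at the geometry's own level? What does each of the other levels do to it? And what becomes of the reaction energy?

The level is B3LYP-D3(BJ)/def2-SVP in the gas phase, the energies are given in electronic energy and a barrier is counted from the separated molecules, unless something else is named.

Take the shifts one at a time, before any barrier itself. With B3LYP-D3(BJ)/def2-SVP as the reference, PBE0-D3(BJ)/def2-TZVP//B3LYP-D3(BJ)/def2-SVP gives a barrier, counted from the separated molecules, that is 2.0 kcal/mol higher, in electronic energy in the gas phase. Keeping the basis set of the reference and changing the functional, with B3LYP-D3(BJ)/def2-SVP as the reference, ωB97X-D/def2-SVP//B3LYP-D3(BJ)/def2-SVP gives a barrier, counted from the separated molecules, that is 2.0 kcal/mol higher, in electronic energy in the gas phase. Keeping that functional and changing the basis set, with B3LYP-D3(BJ)/def2-SVP as the reference, ωB97X-D/6-311+G(d,p)//B3LYP-D3(BJ)/def2-SVP gives a barrier, counted from the separated molecules, that is 3.4 kcal/mol higher, in electronic energy in the gas phase.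

Now the barriers themselves, in the same order, beginning with the geometry's own level. For that starting point the calculation gives a barrier of 2.4 kcal/mol above the separated molecules, in electronic energy at B3LYP-D3(BJ)/def2-SVP in the gas phase. The first single point yields a barrier of 4.4 kcal/mol above the separated molecules, in electronic energy at PBE0-D3(BJ)/def2-TZVP//B3LYP-D3(BJ)/def2-SVP in the gas phase. The second returns a barrier of 4.4 kcal/mol above the separated molecules, in electronic energy at ωB97X-D/def2-SVP//B3LYP-D3(BJ)/def2-SVP in the gas phase. The third gives a barrier of 5.8 kcal/mol above the separated molecules, in electronic energy at ωB97X-D/6-311+G(d,p)//B3LYP-D3(BJ)/def2-SVP in the gas phase.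

What about the two ends of the step, the relaxed product against the separated molecules? The geometry's own level has a reaction energy that comes to -71.6 kcal/mol between the separate, relaxed molecules of the two sides, in electronic energy at B3LYP-D3(BJ)/def2-SVP in the gas phase. The first single point yields a reaction energy that comes to -75.2 kcal/mol between the separate, relaxed molecules of the two sides, in electronic energy at PBE0-D3(BJ)/def2-TZVP//B3LYP-D3(BJ)/def2-SVP in the gas phase. The second returns a reaction energy that comes to -81.2 kcal/mol between the separate, relaxed molecules of the two sides, in electronic energy at ωB97X-D/def2-SVP//B3LYP-D3(BJ)/def2-SVP in the gas phase. The third gives a reaction energy that comes to -77.0 kcal/mol between the separate, relaxed molecules of the two sides, in electronic energy at ωB97X-D/6-311+G(d,p)//B3LYP-D3(BJ)/def2-SVP in the gas phase.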